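The tetrazole `CC[n:3]1[n:7][n:8][c:1](-c2ccccc2)[n:5]1` carries two substituents on its ring: an ethyl group on N3, joined through its methylene carbon, and a phenyl ring on C1. The remaining three ring atoms, N5, N7 and N8, bear no substituent and no hydrogen. The step is drawn as `CC[n:3]1[n:7][n:8][c:1](-c2ccccc2)[n:5]1>>CC[N-:3][N+:5]#[C:1]c1ccccc1.[N:7]#[N:8]`. As drawn, from left to right, this step is a loss of dinitrogen from a 2,5-disubstituted tetrazole to a nitrile imine. The five-membered ring holds four nitrogen atoms and one carbon atom, in the sequence N3, N7, N8, C1, N5 and back to N3. N3 stands between N7 and N5, and C1 stands between N8 and N5, which makes N5 the ring atom that links the two substituted positions. N7 and N8 are adjacent, and neither carries a group. Two ring bonds break in this step: C1-N8 and N3-N7. No bond forms between atoms that were apart in the reactant. Cutting these two bonds releases the N7 and N8 pair as dinitrogen, `[N:7]#[N:8]`, in which N7-N8 is drawn as a triple bond and each atom bears nothing else. The other fragment, `CC[N-:3][N+:5]#[C:1]c1ccccc1`, is an open chain. Its N3 keeps the ethyl group, is no longer bonded to N7, and carries a formal negative charge. Its N5 carries a formal positive charge. Its C1 keeps the phenyl ring, has two neighbours, and is drawn with a triple bond in C1-N5. On geometries from B3LYP-D3(BJ)/def2-SVP throughout: electronic energies in the gas phase, with barriers from the minimum at the reactant end of the path. This step's barrier reads 44.2 kcal/mol at B3LYP-D3(BJ)/def2-SVP and 52.0 kcal/mol at ωB97M-V/def2-TZVP, a move by +7.8 kcal/mol. Of its class 40 steps are computed alike: for them that move has a median of +7.5 kcal/mol, and eight of ten lie between +7.2 kcal/mol and +7.8 kcal/mol: this step lies at the upper edge of that span. The barrier at B3LYP-D3(BJ)/def2-SVP with the class's median added came within 0.3 kcal/mol of the barrier at ωB97M-V/def2-TZVP in eight of ten or more of these steps: allow for as much on a next step of the class. For this step the sum is 51.7 kcal/mol and the barrier at ωB97M-V/def2-TZVP 52.0 kcal/mol: 0.3 kcal/mol apart, within the allowance.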